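`O=[C:8](O[CH2:9][CH:2]=O)[OH:5]`

In the reactant, C2 is the carbon of an aldehyde group and bears one hydrogen, C9 is a methylene carbon bonded to C2 and to an ester oxygen, and C8 is a carbonyl carbon that bears this ester oxygen as well as the hydroxyl oxygen O5: `O=[C:8](O[CH2:9][CH:2]=O)[OH:5]>>O=[C:8]1O[CH2:9]1.O=[CH:2][OH:5]`. A carbon-carbon bond forms, a carbon-oxygen bond forms, a carbon-carbon bond breaks and a carbon-oxygen bond breaks: this pattern the step shares with the other members of its class, steps that start from one molecule, all from two public data sets, all recomputed at one level. In the steps of one class the same bonds change and the same ones share an atom; the members have at most 10 non-hydrogen atoms. The reactant is a monoester of carbonic acid, and its alkyl part ends in the aldehyde group. Three oxygens surround C8, whereas C2 carries one oxygen, one hydrogen and the methylene carbon. C9-C2 breaks, which parts the methylene carbon from the aldehyde carbon. C8-O5 breaks, which parts the hydroxyl oxygen from the carbonyl carbon. C9-C8 forms between the methylene carbon and the carbonyl carbon, and C2-O5 forms between the aldehyde carbon and the hydroxyl oxygen. At the saddle point, C2, C9, C8 and O5 make up a ring of four atoms. One product is a three-membered lactone, whose ring holds C8, C9 and the ester oxygen. The other product is formic acid, in which C2 now bears the hydroxyl group. B3LYP-D3(BJ)/def2-SVP, gas phase, for energies, geometries and harmonic frequencies alike; in this class one molecule passes through the saddle point, and both barriers count from the minimum at the reactant end of the path. To the electronic barrier is added the change in zero-point energy, the energy that a molecule's vibrations keep even at absolute zero. This step's barrier goes from 95.6 kcal/mol in electronic energy to 93.0 kcal/mol with zero-point energy: by -2.6 kcal/mol. 92 steps of the class are counted: their median correction is -4.3 kcal/mol, and four of five run from -5.2 kcal/mol to -3.1 kcal/mol; this step's correction lies over that range. On a further step of the class take 4.3 kcal/mol off the electronic barrier and keep a margin of 1.2 kcal/mol: that held in at least four of five counted steps. On this step the rule predicts 91.3 kcal/mol, the calculation finds 93.0 kcal/mol, 1.7 kcal/mol away, outside the margin.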